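`c1ccc([N+:1](=[CH2:2])[O-:6])cc1.N#C/[CH:7]=[CH:5]\C#N`

Take nothing on trust, and start with the ring: five atoms, C2, N1, O6, C5 and C7, are where the bonds change. The reaction as drawn is `c1ccc([N+:1](=[CH2:2])[O-:6])cc1.N#C/[CH:7]=[CH:5]\C#N>>N#C[C@H:7]1[CH2:2][N:1](c2ccccc2)[O:6][C@H:5]1C#N`. As drawn, from left to right, this step is a 1,3-dipolar cycloaddition of a nitrone to an alkene.

The drawing itself fixes the connections. In `[CH2:2]=[N+:1]([O-:6])c1ccccc1`, N1 carries the phenyl ring and O6, and it stands double-bonded to C2, a methylene end. N1 has the formal positive charge and O6 the formal negative one. In `N#C/[CH:7]=[CH:5]\C#N`, C7 and C5 share a double bond, and each of them carries one cyano group and one hydrogen. Two bonds form, C2-C7 and O6-C5. C2-N1 drops to a single bond, and C7-C5 drops to a single bond as well. The drawn product, `N#C[C@@H:5]1[O:6][N:1](c2ccccc2)[CH2:2][C@@H:7]1C#N`, holds a five-membered ring of one oxygen, one nitrogen and three carbons. The phenyl ring stays on N1 and a cyano group stays on each of C7 and C5. The transition state of this step is endo, with the cyano group as the reference. The drawing ends there: energies, lengths and bond orders have to come from the calculation.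

Two conventions apply from here on. The level is B3LYP-D3(BJ)/def2-SVP in the gas phase, the energies are given in electronic energy and a barrier is counted from the complex of the two partners, unless something else is named. Also, by bond order is meant the Wiberg bond order in the IAO basis.

How far apart do C2 and C7 stand on the climb, and O6 and C5? 24% of the way along the stretch of the path in which the bonds change, the electronic energy at B3LYP-D3(BJ)/def2-SVP in the gas phase lies 5.7 kcal/mol above the complex of the two partners; C2-C7 measures 2.38 Å (bond order 0.19), O6-C5 measures 2.28 Å (0.18).

Where, then, does the transition state lie? 47% of the stretch of the path in which the bonds change lies before the transition state. Is that early or late by the bond orders? Early or late is judged here by the bond orders: on average the two forming bonds have come 39% of their way at the transition state (early under 40%, late over 60%), which makes it early; the place on the way, in per cent of the stretch, is a second measure. How high does the transition state stand above the complex of the two partners? The calculation finds a barrier that comes to 8.7 kcal/mol above the complex of the two partners, in electronic energy at B3LYP-D3(BJ)/def2-SVP in the gas phase. Beside it stands a barrier that comes to 11.4 kcal/mol above the complex of the two partners, in electronic energy at ωB97M-V/def2-TZVP//B3LYP-D3(BJ)/def2-SVP in the gas phase. The path runs in one stage.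

And on the way down from there, how long are C2-C7 and O6-C5? 74% of the way along the stretch of the path in which the bonds change, the electronic energy at B3LYP-D3(BJ)/def2-SVP in the gas phase lies 0.6 kcal/mol above the complex of the two partners; C2-C7 measures 1.74 Å (bond order 0.79), O6-C5 measures 1.88 Å (0.60).

At 74% of that stretch the path is not yet at its end: the energy there lies 17.8 kcal/mol above the minimum at the product end of the path. The step has a reaction energy of -17.2 kcal/mol between the minima at the two ends of the path, in electronic energy at B3LYP-D3(BJ)/def2-SVP in the gas phase.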